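Which bonds have to be made and which broken in `CC(C)(C)[C:7]1=[CH:2][C@H:5]2[CH:4]=[CH:3][C@@H:6]1[CH2:11][CH2:8]2>>CC(C)(C)[c:7]1[cH:2][cH:5][cH:4][cH:3][cH:6]1.[CH2:11]=[CH2:8]`, and what stands on each side?

As drawn, from left to right, this step is a retro-Diels-Alder loss of an alkene from a bicyclooctadiene to an arene.

Let us take it slowly. Two bonds break: C5-C8 and C6-C11. No bond forms between atoms that are apart in the reactant. That reactant is a bicyclic hydrocarbon in which C5 and C6 are the bridgehead carbons, each with one hydrogen, linked by three two-carbon bridges. In the first bridge, C2 is attached to C5 and C7 to C6, with a double bond C2-C7. In the second, C4 is attached to C5 and C3 to C6, with a double bond C3-C4. The third bridge is saturated: C8 is attached to C5 and C11 to C6, and both are methylene carbons. A tert-butyl group stands on C7, next to C6, while C2, C3 and C4 each carry one hydrogen. Two molecules stand on the product side. One is tert-butylbenzene, whose ring atoms are C7, C2, C5, C4, C3 and C6 in that order. The other is ethene, made of C8 and C11, where C11-C8 rises to a double bond. In the new ring, C5-C2, C5-C4, C7-C6 and C6-C3 gain double-bond character.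

One set of geometries, optimised at B3LYP-D3(BJ)/def2-SVP, serves both levels; electronic energies in the gas phase are used throughout; a reaction energy is the difference between the separate, relaxed molecules of the two sides. At M06-2X/def2-TZVP this step's reaction energy is 0.1 kcal/mol; at ωB97M-V/def2-TZVP it is 3.1 kcal/mol, a shift of +3.0 kcal/mol. Over 149 counted steps of this class, the shift has a median of +3.3 kcal/mol, eight of ten from +2.9 kcal/mol to +3.8 kcal/mol; this step, one of those counted, lies inside that span. For a further step in this class, the reaction energy at ωB97M-V/def2-TZVP is estimated as the one at M06-2X/def2-TZVP plus 3.3 kcal/mol, give or take 0.5 kcal/mol, that span's farthest reach from its median; that margin is on the change of level alone. Applied to this step, the rule turns 0.1 kcal/mol into 3.4 kcal/mol (plus 3.3 kcal/mol), against 3.1 kcal/mol at ωB97M-V/def2-TZVP; the difference, 0.3 kcal/mol, is inside the margin.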